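`[CH:2]#[N+:7][S-:1].C[CH:8]=[CH2:5]>>C[C@@H:8]1[S:1][N:7]=[CH:2][CH2:5]1`

`[CH:2]#[N+:7][S-:1].CO[CH:8]=[CH2:5]>>CO[C@H:8]1[S:1][N:7]=[CH:2][CH2:5]1`

As drawn, from left to right, either reaction is a 1,3-dipolar cycloaddition of a nitrile sulfide to an alkene.

A single group separates the two structures: C8 of the alkene bears a methyl group in the methyl member and a methoxy group, bonded through its oxygen, in the methoxy member. The other reactant is the same in both: a nitrile sulfide, a three-atom chain in which C2 carries one hydrogen and is triple-bonded to N7, which bears a formal positive charge, while S1 on N7 bears a formal negative charge. The alkene of the methyl member is propene and that of the methoxy member is methoxyethene, each with a methylene end, C5, double-bonded to C8. In both reactions two bonds form, C2-C5 and S1-C8, and no bond breaks. C2-N7 drops to a double bond and C5-C8 drops to a single bond. The changed group stands directly on C8, a reacting atom. Each product is a neutral five-membered ring of one sulfur, one nitrogen and three carbons. Its ring runs S1, N7, C2, C5, C8.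

For either member a barrier is the height above the separated molecules; electronic energy and the level B3LYP-D3(BJ)/def2-SVP apply to every barrier here; both media use one set of geometries, optimised in the gas phase; a gap is called only where it is larger than 1.0 kcal/mol.

In the gas phase the barrier is 4.4 kcal/mol for the methyl member and 2.6 kcal/mol for the methoxy member: the two lie 1.8 kcal/mol apart, and the methoxy member has the lower barrier.

In a conductor-like polarizable continuum model of acetonitrile the calculation gives 6.6 kcal/mol for the methyl member and 4.3 kcal/mol for the methoxy member, a gap of 2.3 kcal/mol with the methoxy member as the lower.

The change from the gas phase to the conductor-like model of acetonitrile moves the methyl member's barrier by +2.2 kcal/mol and the methoxy member's by +1.7 kcal/mol; the methoxy member's barrier less the methyl member's makes a gap of -1.8 kcal/mol before the change and of -2.3 kcal/mol after, a move of 0.5 kcal/mol.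

Across 522 counted pairs of 364 reactions in this class, a barrier's move has a median size of 2.9 kcal/mol, a gap's move one of 0.6 kcal/mol, and eight of ten gaps move by no more than 1.2 kcal/mol; of the 284 pairs whose gap is called in the gas phase, the order in the conductor-like model of acetonitrile is the same in 235, the reverse in 1 and too close to call in 48; this pair is among those counted.

Where a further pair of the class comes in, the gap in the conductor-like model of acetonitrile is usually found within 1.2 kcal/mol of the gap in the gas phase; the barriers themselves move at least twice as far: 2.9 kcal/mol in the median against 0.6 kcal/mol; the 1.2 kcal/mol comes from the spread of the gaps' moves and says nothing of the error of the continuum model.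

For this pair the gap's move is 0.5 kcal/mol: within the 1.2 kcal/mol that covers eight cases of ten; the pair's order holds: the methoxy member has the lower barrier in the gas phase and in the conductor-like model of acetonitrile.

How often such an estimate holds was counted on some computed cases of the class; for further cases it may hold less often.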